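Question: in the step `N#CC/[CH:7]=[CH:5]/[CH2:8][B:1]1OCCO1>>N#CC[C@H:7]([CH:5]=[CH2:8])[B:1]1OCCO1`, which bonds change, and how high is its barrier?

As drawn, C8 is a methylene carbon that bears B1 on one side and C5 on the other. B1 stands in a five-membered ring: it is bonded to two oxygen atoms, and these are linked through two methylene carbons. C5 carries one hydrogen and is joined to C7 by a double bond. C7 also carries one hydrogen, and its remaining substituent is a cyanomethyl group, in which a methylene carbon stands between C7 and the cyano group. The double bond is drawn trans, with C8 and the cyanomethyl group on opposite sides.

The step drawn here, read from left to right, is a 1,3-borotropic shift of an allylboron compound.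

The three carbons C8, C5 and C7 form the allyl unit, and B1 moves from one end of this unit to the other. The B1-C8 bond breaks and the B1-C7 bond forms. C5-C7 drops to a single bond, and C8-C5 rises to a double bond. One molecule stands on each side of the arrow, and no hydrogen changes its carbon. The ring around B1 and the cyanomethyl group are drawn alike on both sides.

What is new in the product is a terminal vinyl group and a boron-bearing carbon. C7 now bears B1, C5, the cyanomethyl group and its hydrogen, four different groups, and it is drawn with one configuration. C8 is now a methylene end with no boron on it.

On geometries from B3LYP-D3(BJ)/def2-SVP throughout: electronic energies in the gas phase, with barriers from the reactant at its lowest located minimum.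

At B3LYP-D3(BJ)/def2-SVP this step's barrier is 41.7 kcal/mol, at ωB97M-V/def2-TZVP 41.1 kcal/mol: a move by -0.6 kcal/mol.

Its class, 131 steps computed alike, has a median of -1.6 kcal/mol for that change, with eight of ten from -2.9 kcal/mol to -0.5 kcal/mol: this step lies inside that span.

For a next step of this class computed alike: add the class's median to the barrier at B3LYP-D3(BJ)/def2-SVP and allow for 1.3 kcal/mol: in eight of ten or more of these steps the sum lay that near the barrier at ωB97M-V/def2-TZVP.

For this step too the sum came within the allowance: 40.1 kcal/mol, 1.0 kcal/mol from its barrier at ωB97M-V/def2-TZVP; without the median added the miss is 0.6 kcal/mol; this step is itself among the 131 steps counted.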